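Look at the left side of `CO[C:4](=O)[CH-:7][N+:3](C)(C)[CH2:8][C:2](C(F)(F)F)=[CH2:6]>>CO[C:4](=O)[C@@H:7]([CH2:6][C:2](C(F)(F)F)=[CH2:8])[N:3](C)C` and start with the groups: C7 is a carbon with one hydrogen and a formal negative charge, bonded to the ester carbon C4 on one side and to the positively charged nitrogen N3 on the other. The step drawn here, read from left to right, is a [2,3]-sigmatropic rearrangement of an allylic sulfonium or ammonium ylide.

N3 carries two methyl groups and has C8 as its remaining substituent. C8 is a methylene carbon bonded to C2, and C2 carries a trifluoromethyl group and a double bond to C6, the methylene end of the reactant. The two formal charges sit on neighbouring atoms, and the molecule as a whole is neutral.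

On the right stands a methyl ester that carries no formal charge. The new bond is C6-C7, which joins the old methylene end to the carbon that held the negative charge. C8-N3 is gone, leaving N3 as a neutral nitrogen with three carbon substituents: its two methyl groups and C7. C6-C2 drops to a single bond, and C2-C8 rises to a double bond. C8 is now the methylene end of the product, and C6 is a methylene carbon between C2 and C7. In the product, C7 bears one hydrogen, the ester carbon C4, the dimethylamino group and C6, and it is drawn as a stereocentre with a defined configuration.

By reaction energy is meant the difference between the reactant and the product, each at its lowest located minimum; both levels are run on one set of geometries, from B3LYP-D3(BJ)/def2-SVP; all energies are electronic energies in the gas phase. For this step the calculation gives a reaction energy of -38.2 kcal/mol at B3LYP-D3(BJ)/def2-SVP and of -36.9 kcal/mol at B3LYP-D3(BJ)/def2-TZVP; the shift is +1.3 kcal/mol. Over 67 counted steps of this class, shifts run from +1.5 kcal/mol to +6.6 kcal/mol in eight cases of ten, with a median of +5.5 kcal/mol; among those counted, this step lies under that span. For a further step in this class, the class's rule gives that step's reaction energy at B3LYP-D3(BJ)/def2-TZVP as the one at B3LYP-D3(BJ)/def2-SVP plus 5.5 kcal/mol, with a margin of 4.0 kcal/mol, as far as that span reaches from the median; it is the shift's spread that the margin measures: how near either level comes to the true value is another matter; in this class the margin exceeds half of the median shift (4.0 kcal/mol against 5.5 kcal/mol): eight of ten counted steps shift the same way, by anything from +1.5 kcal/mol to +6.6 kcal/mol, so the rule gives the direction rather than the size. Applied to this step, the rule turns -38.2 kcal/mol into -32.7 kcal/mol (plus 5.5 kcal/mol); the value computed at B3LYP-D3(BJ)/def2-TZVP is -36.9 kcal/mol, a gap of 4.2 kcal/mol, outside the margin; if the 5.5 kcal/mol is left out, the gap comes to 1.3 kcal/mol, which is less: this step fares better without the rule.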